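Let us start with what is drawn on the board. Partner A is `[CH2-:9]/[N+:3](C)=[CH:1]/C#N`, which bears C1, N3 and C9, and partner B is `[CH:7]1=[CH:2]C1`, which bears C2 and C7. In partner A the central N3 carries a methyl group and a formal positive charge; on one side of it stands C9, a bare methylene end with the formal negative charge, on the other side C1, which bears a hydrogen and the cyano group. Partner B is a three-membered ring whose double bond joins C2 and C7, with one methylene carbon across from them. In the product, C1-C2 is a new bond and C9-C7 is a new bond. A five-membered ring with nitrogen in it closes, fused to the three-membered ring that stays.

What would one say from the drawing alone? The forecaster reasoned that the two ends of partner A differ and that the symmetric alkene should leave the choice between them to partner A alone. It thought that the unsubstituted C9 should be the more nucleophilic end, since the cyano group on C1 would spread out the charge there. So C9-C7 was expected to be the tighter contact and C1-C2 the longer one. For the climb, the forecaster argued that a reactive dipole and a ring eager to open its double bond should need only a small push out of the complex.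

Now we go to the exo saddle point and ask for the two distances. The optimised structure shows lengths of 2.60 Å for C1-C2 and 2.58 Å for C9-C7 at the transition state. On the cyano side, the forecast of 2.35 Å for C1-C2 was 0.25 Å too short. The forecast of 2.15 Å for C9-C7 was 0.43 Å too short.

How far has each contact come? A word on definitions: the bond orders are of Wiberg's kind, in the IAO basis and the charges are IAO charges, at B3LYP-D3(BJ)/def2-SVP. We find that the bond order of C1-C2 at the transition state, 0.15, and that of C9-C7, 0.16, are about the same. As to the sequence, the blind forecast that C9-C7 would be further along than C1-C2 at the transition state does not hold: at the transition state, C9-C7 and C1-C2 are about equally far along. Along the path as a whole, this is an early transition state.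

Which partner gives electrons? In the calculation partner A has given up 0.07 e of charge at the transition state.

That leaves the height. For what comes next, energies are given in electronic energy at ωB97M-V/def2-TZVP//B3LYP-D3(BJ)/def2-SVP in the gas phase, unless something else is named, and a barrier is counted from the complex of the two partners. The calculation gives a barrier in electronic energy above the complex of the two partners at ωB97M-V/def2-TZVP//B3LYP-D3(BJ)/def2-SVP in the gas phase that comes to 1.3 kcal/mol. And where does the step end? It ends with a reaction energy in electronic energy between the minima at the two ends of the path at ωB97M-V/def2-TZVP//B3LYP-D3(BJ)/def2-SVP in the gas phase that comes to -80.6 kcal/mol. Back to the climb: the blind forecast of 4.5 kcal/mol for the barrier in electronic energy above the complex of the two partners at ωB97M-V/def2-TZVP//B3LYP-D3(BJ)/def2-SVP in the gas phase was 3.2 kcal/mol too high.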